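The reactant is `[H]/N=C/C(N)C(C)(O)C(C)=O`, drawn with labels as `[H]/[N:8]=[CH:4]/C(N)[C:1](C)([OH:9])[C:6](C)=O`. C1 is a carbon with four different neighbours: a methyl group, the hydroxyl oxygen O9 with its hydrogen H9, the acetyl carbon C6, and the carbon that bears the amino group. That same amino-bearing carbon is joined to C4, the carbon of the imine, and C4 is doubly bonded to N8, which carries one hydrogen of its own.

The product is `CC(=O)C(N)C(N)C(C)=O`, with labels `C[C:6](=O)[CH:4](C(N)[C:1](C)=[O:9])[NH2:8]`. In it the acetyl group stands on C4, N8 has become an amino nitrogen holding the former H9, and C1 is the carbon of a ketone. Reading one drawing against the other gives the list of changes. C4-C6 forms and N8-H9 forms. C1-C6 breaks and O9-H9 breaks. C1-O9 rises to a double bond, and C4-N8 drops to a single bond. At the transition state the reacting atoms form a ring of six atoms.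

Three things are open. Does the hydrogen move in the same stretch as the acetyl group, or in another? Where on the path does the transition state lie? How high is the climb?

Two conventions are needed to follow the path. For the bonds, by bond order is meant the Wiberg bond order in the IAO basis. For the energies, barriers are counted from the minimum at the reactant end of the path; unless something else is named they are given in electronic energy, in the gas phase, at B3LYP-D3(BJ)/def2-SVP.

Where do hydrogen and acetyl carbon stand near the reactant end? The things to look at are the distance of H9 from each of its two partners and the distance of C6 from each of its two carbons: at 2% of the stretch of the path in which the bonds change the electronic energy at B3LYP-D3(BJ)/def2-SVP in the gas phase is 13.8 kcal/mol above the minimum at the reactant end of the path, with C4-C6 at 2.56 Å (bond order 0.02), N8-H9 at 1.67 Å (0.16), C1-C6 at 1.67 Å (0.85), O9-H9 at 1.00 Å (0.72).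

Does the hydrogen leave oxygen in one stretch and reach nitrogen in another? In the calculation, along the path O9-H9 and N8-H9 change together.

How does the new carbon-carbon bond stand in relation to the hydrogen transfer? Here along the path N8-H9 changes before C4-C6.

Where is the top of the path? According to the computed profile, the transition state comes at 42% of the stretch of the path in which the bonds change.

The next place to look lies beyond the top. The same four distances are worth reading again, with attention to which partner holds H9 and how C6 is placed between C1 and C4: at 52% of the stretch of the path in which the bonds change the electronic energy at B3LYP-D3(BJ)/def2-SVP in the gas phase is 47.6 kcal/mol above the minimum at the reactant end of the path, with C4-C6 at 2.25 Å (bond order 0.36), N8-H9 at 1.04 Å (0.79), C1-C6 at 2.14 Å (0.28), O9-H9 at 1.72 Å (0.11).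

Is there a resting place anywhere between the two ends? As computed, the path runs in one stage.

That leaves the height. The path's own profile has a barrier of 49.8 kcal/mol in electronic energy above the minimum at the reactant end of the path at B3LYP-D3(BJ)/def2-SVP in the gas phase. A second energy evaluation on the same geometries yields a barrier of 56.2 kcal/mol in electronic energy above the minimum at the reactant end of the path at ωB97M-V/def2-TZVP//B3LYP-D3(BJ)/def2-SVP in the gas phase.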